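On seeing `[CH2:4]=[S+:9][O-:1].C[C:2]#[C:5]c1ccc([N+](=O)[O-])cc1>>C[C:2]1=[C:5](c2ccc([N+](=O)[O-])cc2)[CH2:4][S:9][O:1]1` the forecaster thought of a three-atom dipole adding across a triple bond to close a ring.

The step drawn here, read from left to right, is a 1,3-dipolar cycloaddition of a sulfine (a thiocarbonyl oxide) to an alkyne.

Partner A is `[CH2:4]=[S+:9][O-:1]`, which bears O1, C4 and S9, and partner B is `C[C:2]#[C:5]c1ccc([N+](=O)[O-])cc1`, which bears C2 and C5.

Now I read the drawing myself. Partner A has C4 doubly bonded to S9. S9 is also bonded to O1. S9 carries the formal plus charge and O1 the formal minus charge. Partner B has its triple bond between C2 and C5. C2 carries a methyl group. C5 carries a nitrophenyl ring. On the product side C4-C5 forms and O1-C2 forms. That makes two new bonds. C4-S9 drops to a single bond. C5-C2 is drawn double in the product. The product ring has five atoms: C2, C5, C4, S9 and O1. I commit to that reading and move on.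

Next I follow the forecaster's line, one step at a time. The forecaster reasoned that the nitro group would pull electron density through the conjugated system. It reasoned that C2 would then be the more electrophilic end of the alkyne. O1 should approach that end on the strength of its formal negative charge. C4 should bond to C5 as the softer site with the larger frontier-orbital coefficient. The forecaster expected the nitrophenyl group to stabilise the charge developing on C5. That line should leave C4-C5 more advanced than O1-C2 at the transition state. The forecaster expected C4-C5 to be the shorter of the two forming bonds and O1-C2 to be the longer.

Now the height of the pass. The forecaster judged cycloadditions to alkynes to be harder than those to alkenes. It reasoned that a linear partner would distort less readily. It argued that the sulfine would have to give up its stabilisation in the free state. It reasoned too that a bimolecular step would cost translational and rotational freedom. From these costs the forecaster guessed one figure for the barrier.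

One question remains, the look of the saddle point. The forecaster pictured both forming bonds partly made and the alkyne only partly bent. It concluded that the transition state would lie midway along the path and be central.

I leave the forecast there and turn to the calculation. I begin with the frontier orbitals of the separate molecules. Partner A has the HOMO of partner A at -7.3 eV at B3LYP-D3(BJ)/def2-SVP and the LUMO of partner A at -2.3 eV at B3LYP-D3(BJ)/def2-SVP. Partner B has the HOMO of partner B at -6.9 eV at B3LYP-D3(BJ)/def2-SVP and the LUMO of partner B at -2.6 eV at B3LYP-D3(BJ)/def2-SVP. The gap from the HOMO of partner A to the LUMO of partner B at B3LYP-D3(BJ)/def2-SVP, 4.6 eV, and the gap from the HOMO of partner B to the LUMO of partner A at B3LYP-D3(BJ)/def2-SVP, 4.6 eV, are about the same.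

Energies come next, and I fix the convention for them: unless something else is named, an energy here is a free energy (low modes after Grimme, 1 atm) at ωB97X-D/def2-TZVP on geometries from B3LYP-D3(BJ)/def2-SVP in the gas phase, and a barrier is counted from the separated molecules. Taken from end to end, the step has a -30.4 kcal/mol reaction energy in free energy (low modes after Grimme, 1 atm) between the separate, relaxed molecules of the two sides at ωB97X-D/def2-TZVP//B3LYP-D3(BJ)/def2-SVP in the gas phase. The pass itself demands a 39.6 kcal/mol barrier in free energy (low modes after Grimme, 1 atm) above the separated molecules at ωB97X-D/def2-TZVP//B3LYP-D3(BJ)/def2-SVP in the gas phase. The blind forecast of 31.0 kcal/mol for the barrier in free energy (low modes after Grimme, 1 atm) above the separated molecules at ωB97X-D/def2-TZVP//B3LYP-D3(BJ)/def2-SVP in the gas phase lies 8.6 kcal/mol under the calculated value.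

Then the geometry of the saddle point. I take the carbon-carbon bond alone for a moment. The optimised structure has C4-C5 at 2.25 Å at the transition state. The forecast of 2.15 Å for C4-C5 is 0.10 Å shorter than the calculated value and counts as a hit.

Now the carbon-oxygen bond. Here the calculation has O1-C2 at 2.10 Å. The forecast of 2.35 Å for O1-C2 is 0.25 Å longer than the calculated value. The guess that C4-C5 would be the shorter of the two forming bonds does not hold: O1-C2 is the shorter.

Where do these two bonds end up? They arrive at C4-C5 at 1.52 Å at the product end of the path and O1-C2 at 1.35 Å.

I need one more convention: by bond order is meant the Wiberg bond order in the IAO basis, by charge the IAO charge, at B3LYP-D3(BJ)/def2-SVP. Now I ask how far each bond has come. The bond order of C4-C5 at the transition state, 0.32, and that of O1-C2, 0.32, are about the same. The three bonds already present in the reactants stand at a bond order of 1.41 for C4-S9 at the transition state, a bond order of 2.35 for C5-C2 and a bond order of 1.15 for S9-O1. I put the forming bonds on a scale from reactant to product. C4-C5 has covered 32% of the way to its product bond order, and O1-C2 has covered 29% of the way to its product bond order. The two forming bonds have made 30% of their change in bond order on average. The blind forecast that the transition state would be central does not hold: the saddle point is early.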